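A ketone carbonyl with a diazo group on one side and a stereocentre on the other: that is the left side of `C[C@@H:3](Cc1ccccc1)[C:1](=O)[CH:5]=[N+:4]=[N-:9]>>C[C@@H:3](Cc1ccccc1)[CH:5]=[C:1]=O.[N:4]#[N:9]`. As drawn, from left to right, this step is a Wolff rearrangement.

The one reactant is a diazo ketone, `C[C@@H:3](Cc1ccccc1)[C:1](=O)[CH:5]=[N+:4]=[N-:9]`. Its carbonyl carbon C1 is bonded to C3 and to C5. C3 is the stereocentre, and beside its bond to C1 it carries a methyl group, a benzyl group and a hydrogen. C5 carries one hydrogen and the diazo group, whose formal charges are plus on N4 and minus on the end nitrogen N9. The right side has two molecules, and neither carries a formal charge. One is the ketene `C[C@H:3]([CH:5]=[C:1]=O)Cc1ccccc1`, with a chain of two double bonds running from C5 through C1 to the oxygen. The other is nitrogen, `[N:4]#[N:9]`, made of N4 and N9 alone. C3-C5 is the new bond, and in the drawing C5 stands at the stereocentre where C1 stood on the left, in the same sense. C3-C1 is gone, and C5-N4 is gone. On the right, C1 is bonded to C5 and the oxygen alone, and C5 is the carbon that holds C3. C1-C5 rises to a double bond. N4-N9 is drawn double on the left and triple on the right.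

In this class one molecule becomes two; both reaction energies are differences between the separate, relaxed molecules of the two sides, product side less reactant side; the level is B3LYP-D3(BJ)/def2-SVP in the gas phase, for geometries and harmonic frequencies too; 298.15 K, every species an ideal gas at 1 atm. The correction of this step is -12.5 kcal/mol: its reaction energy is -20.7 kcal/mol in electronic energy and -33.2 kcal/mol in free energy. By itself the entropy term is -10.5 kcal/mol: each of the two products has translation and rotation of its own, where the one reactant had a single share; zero-point energy and thermal enthalpy make up the other -2.0 kcal/mol of the correction. Across all classes, over 8,144 computed steps in which one molecule becomes two (none larger than 24 non-hydrogen atoms), the corrections have their median at -15.1 kcal/mol; -17.1 kcal/mol to -13.3 kcal/mol holds four in five; for a step whose class is not counted, that gives: electronic reaction energy less 15.1 kcal/mol, margin 2.0 kcal/mol. The margin is too narrow for some kinds of splitting, though, which take off about 18 kcal/mol. The 110 steps counted for this class have their median correction at -12.7 kcal/mol, and four in five of the corrections lie between -13.3 kcal/mol and -12.1 kcal/mol; the step told here stands inside that range. Knowing the class sharpens the estimate: take 12.7 kcal/mol off the electronic reaction energy of a further step to reach the one in free energy, margin 0.6 kcal/mol, that range's farthest reach from its median; neither margin says how accurate a reaction energy is at this level: each measures the spread of the correction. This step by the coarser rule: -35.8 kcal/mol, against -33.2 kcal/mol from the calculation, a gap of 2.6 kcal/mol, outside that rule's margin of 2.0 kcal/mol. With the class known, -20.7 kcal/mol less 12.7 kcal/mol comes to -33.4 kcal/mol, which leaves 0.2 kcal/mol to the computed -33.2 kcal/mol, inside the class's margin of 0.6 kcal/mol; of the two the class's rule lands nearer. For steps of this kind the more reliable ωB97M-V/def2-TZVP puts the electronic reaction energy about 11 kcal/mol lower than B3LYP-D3(BJ)/def2-SVP does, which would make it about -32 kcal/mol for this step.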